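Start with what sits on the reacting atoms in `COC(=O)[c:4]1c(=O)o[cH:5][cH:8][cH:2]1.c1coc([CH:9]=[CH2:6])c1>>COC(=O)[C@:4]12C(=O)O[C@H:5]([CH:8]=[CH:2]1)[CH2:6][C@@H:9]2c1ccco1`. In the lactone ring, C4 carries the ester group and stands next to the ring carbonyl, while C5 stands next to the ring oxygen. In the other molecule, C9 carries the furan ring and C6 is the methylene end of the vinyl group. The step drawn here, read from left to right, is a Diels-Alder reaction of a 2-pyrone with an alkene. Which bonds change? C4-C9 and C5-C6 form, C4-C2, C8-C5 and C9-C6 drop to single bonds, and C2-C8 rises to a double bond.

What should all this cost? The forecaster reasoned that the lactone carbonyl and the ester group would make the pyrone an electron-poor diene, and that the furan would push electron density onto the vinyl group. The forecaster argued that this pairing should ease the climb, but that the new quaternary centre at C4 and the lost stabilisation of the pyrone should cost something. The forecaster concluded that the barrier should lie somewhat below that of a plain hydrocarbon pair. Two pi bonds traded for two sigma bonds should release plenty of energy. The forecaster reasoned that lost pyrone delocalisation, lost conjugation between vinyl group and furan, and the bridged bicyclic lactone should give part of that back. The forecaster judged that the step should be moderately exothermic.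

Now for the calculation. From here on, unless something else is named, an energy here is an electronic energy at ωB97M-V/def2-TZVP on geometries from B3LYP-D3(BJ)/def2-SVP in the gas phase and a barrier is counted from the separated molecules. How high is the saddle point? The calculation gives a 14.9 kcal/mol barrier in electronic energy above the separated molecules at ωB97M-V/def2-TZVP//B3LYP-D3(BJ)/def2-SVP in the gas phase. The blind forecast of 22.0 kcal/mol for the barrier in electronic energy above the separated molecules at ωB97M-V/def2-TZVP//B3LYP-D3(BJ)/def2-SVP in the gas phase came out 7.1 kcal/mol too high.

The two molecules can also meet in a complex. Count from there and you arrive at a 21.8 kcal/mol barrier in electronic energy above the complex of the two partners at ωB97M-V/def2-TZVP//B3LYP-D3(BJ)/def2-SVP in the gas phase. And how far apart do the two zeros lie on the geometry's own level? Counted from the complex of the two partners the barrier in electronic energy at B3LYP-D3(BJ)/def2-SVP in the gas phase is 9.1 kcal/mol higher than counted from the separated molecules. One caution: in a basis of this size each partner borrows the other's basis functions once the two are close, which lowers the complex and the transition state by a few kcal/mol against the separated molecules (basis-set superposition).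

Now keep the structures and change the method. Level after level on the same structures (the saddle point and the minima on both sides, from B3LYP-D3(BJ)/def2-SVP), the barrier in electronic energy above the separated molecules in the gas phase reads 8.7 kcal/mol at B3LYP-D3(BJ)/def2-SVP, 13.0 kcal/mol at B3LYP-D3(BJ)/def2-TZVP, 14.9 kcal/mol at M06-2X/def2-TZVP, 10.1 kcal/mol at PBE0-D3(BJ)/def2-TZVP and 14.9 kcal/mol at ωB97M-V/def2-TZVP. How far does each change move the barrier? Keeping the functional, set against B3LYP-D3(BJ)/def2-SVP, B3LYP-D3(BJ)/def2-TZVP//B3LYP-D3(BJ)/def2-SVP raises the barrier, counted from the separated molecules, by 4.3 kcal/mol; both barriers are in electronic energy in the gas phase. With the second functional, set against B3LYP-D3(BJ)/def2-SVP, M06-2X/def2-TZVP//B3LYP-D3(BJ)/def2-SVP raises the barrier, counted from the separated molecules, by 6.2 kcal/mol; both barriers are in electronic energy in the gas phase. With the third, set against B3LYP-D3(BJ)/def2-SVP, PBE0-D3(BJ)/def2-TZVP//B3LYP-D3(BJ)/def2-SVP raises the barrier, counted from the separated molecules, by 1.4 kcal/mol; both barriers are in electronic energy in the gas phase.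

Last, put a solvent around the molecules: going from the gas phase to a conductor-like polarizable continuum model of acetonitrile at B3LYP-D3(BJ)/def2-SVP, in electronic energy, lowers the barrier, counted from the separated molecules, by 1.3 kcal/mol, and going from the gas phase to the SMD (solvation model based on density) continuum model of acetonitrile at B3LYP-D3(BJ)/def2-SVP, in electronic energy, lowers the barrier, counted from the separated molecules, by 1.5 kcal/mol. And the other solvent? Going from the gas phase to a conductor-like polarizable continuum model of toluene at B3LYP-D3(BJ)/def2-SVP, in electronic energy, moves the barrier, counted from the separated molecules, by 0.5 kcal/mol: the two values count as about the same, and going from the gas phase to the SMD (solvation model based on density) continuum model of toluene at B3LYP-D3(BJ)/def2-SVP, in electronic energy, moves the barrier, counted from the separated molecules, by 0.2 kcal/mol: the two values count as about the same.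

Where does the step lead? The path ends with a reaction energy of -22.1 kcal/mol in electronic energy between the minima at the two ends of the path at ωB97M-V/def2-TZVP//B3LYP-D3(BJ)/def2-SVP in the gas phase. The geometry's level shows a reaction energy of -13.3 kcal/mol in electronic energy between the minima at the two ends of the path at B3LYP-D3(BJ)/def2-SVP in the gas phase. The separate molecules give a reaction energy of -29.6 kcal/mol in electronic energy between the separate, relaxed molecules of the two sides at ωB97M-V/def2-TZVP//B3LYP-D3(BJ)/def2-SVP in the gas phase. The blind forecast of -21.0 kcal/mol for the reaction energy in electronic energy between the separate, relaxed molecules of the two sides at ωB97M-V/def2-TZVP//B3LYP-D3(BJ)/def2-SVP in the gas phase came out 8.6 kcal/mol too high.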